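The bonds to be made and broken stand in the labelled reaction `COC(=O)c1ccc(-[n:1]2[n:8][n:9][c:5](C(F)(F)F)[n:4]2)cc1>>COC(=O)c1ccc([N-:1][N+:4]#[C:5]C(F)(F)F)cc1.[N:8]#[N:9]`: C5-N9 and N1-N8 are the two that break. As drawn, from left to right, this step is a loss of dinitrogen from a 2,5-disubstituted tetrazole to a nitrile imine.

The reactant is a methyl benzoate whose benzene ring carries a tetrazole para to the ester group. That tetrazole is a five-membered ring of four nitrogen atoms and one carbon atom. Going round it by labels, N1 is joined to N8, N8 to N9, N9 to C5, C5 to N4, and N4 back to N1. N1 bears the aryl group and C5 bears the trifluoromethyl group, while N4, N8 and N9 carry no substituent. The two bonds that break lie on either side of the pair N8 and N9, so this pair leaves the ring as a unit and the remaining three ring atoms stay in an open chain. The other two bonds that change join atoms already bonded in the reactant: C5-N4 and N8-N9.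

The products are two molecules. Dinitrogen holds N8 and N9 alone, with N8-N9 drawn as a triple bond. In the open chain, C5-N4 is drawn as a triple bond, N4 bears a formal positive charge, and N1, attached to N4 and to the aryl carbon, bears a formal negative charge. The ester group and the trifluoromethyl group stand in the product as they stand in the reactant.

Electronic energies in the gas phase, barriers from the reactant at its lowest located minimum; both levels on geometries from B3LYP-D3(BJ)/def2-SVP. This step's barrier is 46.9 kcal/mol at M06-2X/def2-TZVP and 47.8 kcal/mol at ωB97M-V/def2-TZVP: it moves by +0.9 kcal/mol. In its class, 171 steps computed alike, the same change comes to +1.3 kcal/mol in the median and to between +0.7 kcal/mol and +1.8 kcal/mol in eight of ten: this step lies inside that span. A next step of this class computed alike: its barrier at M06-2X/def2-TZVP plus the class's median, give or take 0.6 kcal/mol, is what to expect at ωB97M-V/def2-TZVP: it held in eight of ten or more of these steps. For this step the sum is 48.2 kcal/mol and the barrier at ωB97M-V/def2-TZVP 47.8 kcal/mol: 0.4 kcal/mol apart, within the allowance; with nothing added the two barriers lie 0.9 kcal/mol apart; this step is one of the 171 steps counted.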